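Look at the bonds in `CO[C:4]1=[N:1][C@H:7](C2CCC2)[CH2:3]1>>CO[C:4](/[N:1]=[CH:7]/C1CCC1)=[CH2:3]`. C3-C7 breaks, C3-C4 rises to a double bond, N1-C7 rises to a double bond, and C4-N1 drops to a single bond. That makes four bonds for you to watch, and no new link appears between atoms that were apart. As drawn, from left to right, this step is a four-electron ring opening of a 1-azetine.

What sits around these atoms? The ring of the reactant has four atoms. A methoxy group stands on C4, a cyclobutyl group stands on C7, and C3 is a ring methylene carbon that ends up as a methylene end. C7 is a stereocentre as drawn and carries a double bond to N1 in the product, so that centre is gone. The atoms C3, C4, N1 and C7 then form an open chain.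

So what do you need to ask? How long is C3-C7 at the saddle point? Do the four bonds change in a single event, or does the path pause somewhere? Which end of the breaking bond takes on electrons? How high is the climb, and where does it finish?

Begin with the breaking bond itself. The optimised structures have C3-C7 measuring 1.56 Å at the reactant end of the path and C3-C7 measuring 2.17 Å at the transition state. Now you need a measure of bonding, and here the bond orders are of Wiberg's kind, in the IAO basis and the charges are IAO charges, at B3LYP-D3(BJ)/def2-SVP. What does the saddle point look like in those terms? It has a bond order of 0.55 for C3-C7 at the transition state, alongside a bond order of 1.28 for C3-C4. The other pair of ring bonds shows a bond order of 1.31 for N1-C7 and a bond order of 1.46 for C4-N1. And the breaking bond on its own? C3-C7 has made 48% of its change in bond order.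

Where between ring and open chain does this point lie? The transition state is central. Does anything interrupt the path? The path has a single stage.

Next, the two ends of the breaking bond. The calculation has C3 with a charge of -0.30 e at the reactant end of the path and C3 with a charge of -0.41 e at the transition state. The other end shows C7 with a charge of 0.03 e at the reactant end of the path and C7 with a charge of 0.08 e at the transition state.

Now for the climb. For the energies, unless something else is named, an energy here is a free energy (low modes after Grimme, 1 atm) at ωB97X-D/def2-SVP on geometries from B3LYP-D3(BJ)/def2-SVP in the gas phase, and a barrier is counted from the minimum at the reactant end of the path. The calculation gives a barrier of 38.0 kcal/mol in free energy (low modes after Grimme, 1 atm) above the minimum at the reactant end of the path at ωB97X-D/def2-SVP//B3LYP-D3(BJ)/def2-SVP in the gas phase. And where does the step end? It closes with a 6.4 kcal/mol reaction energy in free energy (low modes after Grimme, 1 atm) between the minima at the two ends of the path at ωB97X-D/def2-SVP//B3LYP-D3(BJ)/def2-SVP in the gas phase.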